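At the reactant end of the path lie two separate molecules. One is the diazo compound `COC(=O)[C:9](C#N)=[N+:2]=[N-:4]`. Its carbon C9 carries an ester group and a cyano group, and it is joined by a double bond to N2, which bears the formal positive charge. N2 is joined in turn to the terminal N4, which bears the formal negative charge. The other molecule is `COC(=O)[C:7]#[N:1]`. There C7 carries an ester group of its own and is joined to N1 by a triple bond. Neither molecule holds a ring.

The structure drawn at the other side is `COC(=O)[C@:9]1(C#N)[N:2]=[N:4][N:1]=[C:7]1C(=O)OC`. Its ring has five atoms; going round, they are C9, N2, N4, N1 and C7. Two bonds form to close it, C9-C7 and N4-N1. C9-N2 drops to a single bond. The atoms C7 and N1 are joined by a double bond in the ring, and N2 and N4 are drawn with a double bond between them and with no formal charge on either. C9 now has four single bonds: to N2, to C7, to its ester group and to its cyano group.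

The step drawn here, read from left to right, is a 1,3-dipolar cycloaddition of a diazo compound to a cyano group.

For the energies below, the level is B3LYP-D3(BJ)/def2-SVP in the gas phase, the energies are given in electronic energy and a barrier is counted from the complex of the two partners, unless something else is named. For the bonds, by bond order is meant the Wiberg bond order in the IAO basis.

Now put the eye on the two pairs of atoms that end up bonded, C9 with C7 and N4 with N1.

Once 25% of the stretch of the path in which the bonds change lies behind, the electronic energy at B3LYP-D3(BJ)/def2-SVP in the gas phase has come to 24.1 kcal/mol above the complex of the two partners; C9-C7 measures 2.25 Å (bond order 0.17), N4-N1 measures 2.26 Å (0.15).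

Where does the transition state lie along this stretch? The transition state is reached at 48% of the stretch of the path in which the bonds change.

How far have the bond changes come by then? Judged by how far the bond changes have come at the transition state, 43% on average (under 40% early, over 60% late), the transition state is central; the per cent of the stretch says where it lies on the way, which is another measure.

How high does the energy stand at that point? The calculation finds a barrier that comes to 30.7 kcal/mol above the complex of the two partners, in electronic energy at B3LYP-D3(BJ)/def2-SVP in the gas phase. A second method on the same geometry gives a barrier that comes to 32.3 kcal/mol above the complex of the two partners, in electronic energy at ωB97M-V/def2-TZVP//B3LYP-D3(BJ)/def2-SVP in the gas phase.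

The path runs in one stage.

Beyond the transition state, the atoms to look at are once more C9, C7, N4 and N1.

Once 99% of the stretch of the path in which the bonds change lies behind, the electronic energy at B3LYP-D3(BJ)/def2-SVP in the gas phase has come to 16.4 kcal/mol above the complex of the two partners; C9-C7 measures 1.54 Å (bond order 0.91), N4-N1 measures 1.54 Å (0.94).

At 99% of that stretch the path is not yet at its end: the energy there lies 4.7 kcal/mol above the minimum at the product end of the path. The step has a reaction energy that comes to 11.7 kcal/mol between the minima at the two ends of the path, in electronic energy at B3LYP-D3(BJ)/def2-SVP in the gas phase.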